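Let us put the step on the board: `[CH2:6]=[O+:9][O-:2].CC(=O)O[CH:3]=[CH2:5]>>CC(=O)O[C@@H:3]1[CH2:6][O:9][O:2][CH2:5]1`.

Two bonds have to form here, C6-C3 and O2-C5. Along with them, C6-O9 drops to a single bond and C3-C5 drops to a single bond. The drawn product holds a five-membered ring with two adjacent oxygens in it and an acetoxy group on one of its carbons.

The step drawn here, read from left to right, is a 1,3-dipolar cycloaddition of a carbonyl oxide to an alkene.

Partner A is `[CH2:6]=[O+:9][O-:2]`, which bears O2, C6 and O9, and partner B is `[CH2:5]=[CH:3]OC(C)=O`, which bears C3 and C5. We look at the ends that meet. C3 carries the acetoxy group through its oxygen, while C5 is a plain methylene end. On the other molecule, C6 is a methylene end as well, O9 bears the formal plus charge and O2 bears the formal minus charge. One new bond therefore joins two carbons, and the other joins an oxygen to a carbon.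

The charges are IAO charges and the bond orders are of Wiberg's kind, in the IAO basis, at B3LYP-D3(BJ)/def2-SVP.

With that settled, we can ask our questions. How long are the two forming bonds at the saddle point, and which of them has come further? The optimised endo structure has lengths of 2.37 Å for C6-C3 and 2.32 Å for O2-C5 at the transition state. It carries a bond order of 0.24 for C6-C3 and a bond order of 0.23 for O2-C5. In the calculation, at the transition state, C6-C3 and O2-C5 are about equally far along, and on average the two forming bonds stand at 22% of their change in bond order at the transition state. Where does this point lie between the two ends? We find that the transition state is early, and the path has a single stage.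

Which partner gives electrons on the way there? Here partner B has given up 0.06 e of charge at the transition state, and partner A has taken up 0.06 e of charge at the transition state. What do the frontier orbitals say? We read that the gap from the HOMO of partner B to the LUMO of partner A at B3LYP-D3(BJ)/def2-SVP, 4.4 eV, is smaller than the gap from the HOMO of partner A to the LUMO of partner B at B3LYP-D3(BJ)/def2-SVP, 6.2 eV.

Now we turn to energies. What follows is enthalpy at ωB97M-V/def2-TZVP on geometries from B3LYP-D3(BJ)/def2-SVP in the gas phase wherever nothing else is named, with each barrier counted from the separated molecules.

What does it cost to bend each partner into shape? On the board, the electronic distortion energy of partner A at B3LYP-D3(BJ)/def2-SVP in the gas phase, 4.4 kcal/mol, is larger than that of partner B, 3.0 kcal/mol. Beside these costs we write an electronic interaction energy of -12.6 kcal/mol between the two distorted partners at the transition state at B3LYP-D3(BJ)/def2-SVP in the gas phase.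

How high is the barrier? The calculation comes to a -1.2 kcal/mol barrier in enthalpy above the separated molecules at ωB97M-V/def2-TZVP//B3LYP-D3(BJ)/def2-SVP in the gas phase. Beside it we put a 4.0 kcal/mol barrier in enthalpy above the complex of the two partners at ωB97M-V/def2-TZVP//B3LYP-D3(BJ)/def2-SVP in the gas phase.

Counted from the separated molecules this barrier is negative: the two first bind to a complex 5.2 kcal/mol below them, and the saddle point still lies below where they started.

Where does the step end? The calculation arrives at a reaction energy in enthalpy between the separate, relaxed molecules of the two sides at ωB97M-V/def2-TZVP//B3LYP-D3(BJ)/def2-SVP in the gas phase that comes to -66.8 kcal/mol.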